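The reaction as drawn is `CCC/[C:6](C)=[S+:8]/[O-:1].COC[C:7]#[CH:9]>>CCC[C@@:6]1(C)[S:8][O:1][CH:9]=[C:7]1COC`. On the left, C6 carries a methyl group and a propyl group and is double-bonded to S8. S8 holds a formal positive charge and is joined to O1, which holds a formal negative charge. In the alkyne, the terminal carbon C9 carries a hydrogen, and its neighbour C7 bears a methoxymethyl group.

The step drawn here, read from left to right, is a 1,3-dipolar cycloaddition of a sulfine (a thiocarbonyl oxide) to an alkyne. This sulfine has two forms, and this step starts from the one with the larger group on carbon across from the oxygen; its barrier and reaction energy count from that form alone.

Two bonds form, C6-C7 and O1-C9, and these close a five-membered ring of C6, S8, O1, C9 and C7 in the product. C6-S8 drops to a single bond. C7-C9 is a triple bond in the alkyne and a double bond in the ring. The formal charges on S8 and O1 are gone, and C6 now carries four different groups.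

How high does this step climb? From which point on the path is that climb counted? And how much does the figure move when the structures stay the same while the method or the medium changes?

Here the level is ωB97M-V/def2-TZVP//B3LYP-D3(BJ)/def2-SVP in the gas phase, energies are told in electronic energy and a barrier is measured from the separated molecules, save where something else is named. For the saddle point of this step, the calculation finds a barrier of 24.9 kcal/mol at ωB97M-V/def2-TZVP//B3LYP-D3(BJ)/def2-SVP in the gas phase, in electronic energy, above the separated molecules.

A second starting point stands at the reactant end of the path, the complex of the two partners. That zero gives a barrier of 29.0 kcal/mol at ωB97M-V/def2-TZVP//B3LYP-D3(BJ)/def2-SVP in the gas phase, in electronic energy, above the complex of the two partners. How far apart do the two zeros lie at the level of the geometry? Counted from the complex of the two partners the barrier in electronic energy at B3LYP-D3(BJ)/def2-SVP in the gas phase is 6.5 kcal/mol higher than counted from the separated molecules. One caution: in a basis of this size each partner borrows the other's basis functions once the two are close, which lowers the complex and the transition state by a few kcal/mol against the separated molecules (basis-set superposition).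

Now the structures stay, and only the method for the energy changes. With the saddle point and the minima on both sides kept as optimised at B3LYP-D3(BJ)/def2-SVP, the barrier in electronic energy above the separated molecules in the gas phase comes to 15.1 kcal/mol at B3LYP-D3(BJ)/def2-SVP, 22.6 kcal/mol at B3LYP/6-31G(d), 14.6 kcal/mol at PBE0-D3(BJ)/def2-SVP, 22.3 kcal/mol at ωB97X-D/6-311+G(d,p) and 24.9 kcal/mol at ωB97M-V/def2-TZVP. Set against the geometry's own level, in electronic energy in the gas phase, the change from B3LYP-D3(BJ)/def2-SVP to B3LYP/6-31G(d)//B3LYP-D3(BJ)/def2-SVP raises the barrier, counted from the separated molecules, by 7.5 kcal/mol. With the basis set of the geometry kept, in electronic energy in the gas phase, the change from B3LYP-D3(BJ)/def2-SVP to PBE0-D3(BJ)/def2-SVP//B3LYP-D3(BJ)/def2-SVP moves the barrier, counted from the separated molecules, by 0.5 kcal/mol: the two values count as about the same. For the third comparison, in electronic energy in the gas phase, the change from B3LYP-D3(BJ)/def2-SVP to ωB97X-D/6-311+G(d,p)//B3LYP-D3(BJ)/def2-SVP raises the barrier, counted from the separated molecules, by 7.2 kcal/mol.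

The medium comes next, with two continuum models for each of two solvents. For the first solvent, the barrier, counted from the separated molecules, rises by 2.9 kcal/mol on the way from the gas phase into a conductor-like polarizable continuum model of acetonitrile, at B3LYP-D3(BJ)/def2-SVP, in electronic energy. With the second model of that solvent, the barrier, counted from the separated molecules, rises by 2.5 kcal/mol on the way from the gas phase into the SMD (solvation model based on density) continuum model of acetonitrile, at B3LYP-D3(BJ)/def2-SVP, in electronic energy. Turning to the other solvent, the barrier, counted from the separated molecules, rises by 1.6 kcal/mol on the way from the gas phase into a conductor-like polarizable continuum model of toluene, at B3LYP-D3(BJ)/def2-SVP, in electronic energy. With its second model, the barrier, counted from the separated molecules, rises by 1.7 kcal/mol on the way from the gas phase into the SMD (solvation model based on density) continuum model of toluene, at B3LYP-D3(BJ)/def2-SVP, in electronic energy.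

Where does the step lead? The step has a reaction energy of -42.6 kcal/mol at ωB97M-V/def2-TZVP//B3LYP-D3(BJ)/def2-SVP in the gas phase, in electronic energy, between the minima at the two ends of the path. The path also has a reaction energy of -52.0 kcal/mol at B3LYP-D3(BJ)/def2-SVP in the gas phase, in electronic energy, between the minima at the two ends of the path.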